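The forecaster saw the drawn reaction, `[CH:8]#[N+:6][O-:4].O=C1C=C(Cl)C(=O)[CH:1]=[CH:3]1>>O=C1C=C(Cl)C(=O)[C@H:1]2[CH:8]=[N:6][O:4][C@@H:3]12`, and it was told which bonds change and which level and medium would be used. It saw no number from the calculation: no energy, no length, no bond order.

The step drawn here, read from left to right, is a 1,3-dipolar cycloaddition of a nitrile oxide to an alkene.

Partner A is `[CH:8]#[N+:6][O-:4]`, which bears O4, N6 and C8, and partner B is `O=C1[CH:3]=[CH:1]C(=O)C(Cl)=C1`, which bears C1 and C3.

What do the drawings show? Partner B is a six-membered ring with two carbonyl groups and one chlorine atom. The chlorine stands on one ring double bond, and C1 and C3 make up the other, each of them joined to a carbonyl carbon. Partner A is a short chain of carbon, nitrogen and oxygen, with a hydrogen on C8 and a formal charge on each of N6 and O4. Across the reaction two bonds form, C8-C1 and O4-C3, while C1-C3 drops to a single bond and C8-N6 drops from a triple to a double bond. A five-membered ring of C1, C8, N6, O4 and C3 then stands fused to the six-membered ring.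

What could be foreseen from these structures alone? The forecaster reasoned that the alkene was doubly activated, with a carbonyl group beside each of C1 and C3. It reasoned that the small parent dipole should keep the barrier low. The forecaster thought that the carbon end of the dipole was the more reactive terminus, and that the carbon-carbon bond should run ahead of the carbon-oxygen bond. Both new bonds were expected to stay long at the saddle point, with the carbon-carbon bond the shorter of the two. The forecaster judged that the C1-C3 double bond should still keep its pi character there, and that the new ring should be unformed. An early transition state was therefore expected.

How long are the new bonds at the saddle point? The optimised structure has a C8-C1 distance of 2.13 Å at the transition state, against a C8-C1 distance of 1.52 Å at the product end of the path. The blind forecast of 2.20 Å for C8-C1 at the transition state is 0.07 Å longer than the calculated value and counts as a hit. The other new bond shows an O4-C3 distance of 2.32 Å, against an O4-C3 distance of 1.46 Å at the product end of the path. The blind forecast of 2.42 Å for O4-C3 at the transition state is 0.10 Å longer than the calculated value and counts as a hit.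

How far have the bonds changed by then? By bond order is meant the Wiberg bond order in the IAO basis, by charge the IAO charge, at B3LYP-D3(BJ)/def2-SVP. The new bonds carry C8-C1 with a bond order of 0.33 at the transition state and O4-C3 with a bond order of 0.23. The bonds already present in the partners carry C8-N6 with a bond order of 2.13, C1-C3 with a bond order of 1.52 and N6-O4 with a bond order of 1.44. C8-C1 stands at 34% of its change in bond order, and O4-C3 stands at 25% of its change in bond order. On average the two forming bonds stand at 29% of their change in bond order. The calculation also gives a synchronicity of 0.84 at the transition state. The blind forecast that the transition state would be early holds: the saddle point is early. Along the path the bonds change in one stage.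

Which way does charge move between the partners? The frontier orbitals come first, with the HOMO of partner A at -7.5 eV at B3LYP-D3(BJ)/def2-SVP and the LUMO of partner B at -3.9 eV at B3LYP-D3(BJ)/def2-SVP. The gap from the HOMO of partner A to the LUMO of partner B at B3LYP-D3(BJ)/def2-SVP, 3.6 eV, is smaller than the gap from the HOMO of partner B to the LUMO of partner A at B3LYP-D3(BJ)/def2-SVP, 8.1 eV. Partner A has given up 0.06 e of charge at the transition state, and partner B has taken up 0.06 e of charge at the transition state.

What does the climb cost? Here the level is ωB97M-V/def2-TZVP//B3LYP-D3(BJ)/def2-SVP in the gas phase, energies are told in electronic energy and a barrier is measured from the complex of the two partners, save where something else is named. Both partners pay a price on the approach: the 18.5 kcal/mol of electronic energy to distort partner A, the 4.8 kcal/mol of electronic energy to distort partner B and the electronic interaction energy of -16.5 kcal/mol between them add up to the barrier of 6.8 kcal/mol in electronic energy above the separated molecules at B3LYP-D3(BJ)/def2-SVP in the gas phase. Next comes a barrier that comes to 13.8 kcal/mol above the complex of the two partners, in electronic energy at B3LYP-D3(BJ)/def2-SVP in the gas phase. The depth of the complex is no sharp number here: in a double-zeta basis close partners borrow each other's basis functions, and that lowers both the complex and the transition state by a few kcal/mol against the separated molecules. At B3LYP-D3(BJ)/def2-SVP, in electronic energy, the SMD (solvation model based on density) continuum model of acetonitrile in place of the gas phase moves the barrier, counted from the separated molecules, by 0.5 kcal/mol: the two values count as about the same. Beyond the saddle point the step ends with a -35.0 kcal/mol reaction energy between the minima at the two ends of the path, in electronic energy at ωB97M-V/def2-TZVP//B3LYP-D3(BJ)/def2-SVP in the gas phase.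

How high is the pass above the complex? The climb comes out as a barrier that comes to 16.5 kcal/mol above the complex of the two partners, in electronic energy at ωB97M-V/def2-TZVP//B3LYP-D3(BJ)/def2-SVP in the gas phase. The blind forecast of 13.0 kcal/mol for the barrier in electronic energy above the complex of the two partners at ωB97M-V/def2-TZVP//B3LYP-D3(BJ)/def2-SVP in the gas phase lies 3.5 kcal/mol under the calculated value.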